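What sits on the reacting atoms? In `[CH:5]#[CH:4].FC(F)O[BH:6]OC(F)F>>FC(F)O[B:6](OC(F)F)[CH:5]=[CH2:4]`, C5 and C4 share a triple bond, and each carbon bears one hydrogen and nothing else: the alkyne is ethyne, and its two ends are alike as drawn. B6 has three neighbours, H6 and two oxygen atoms, and each oxygen carries a difluoromethyl group.

As drawn, from left to right, this step is a hydroboration of an alkyne by a free monomeric borane, boron and hydrogen adding to one side over four centres.

Which bonds change, and between which atoms? Two bonds form and one breaks. C5-B6 forms between one alkyne carbon and the boron. C4-H6 forms at the other alkyne carbon. B6-H6 breaks, and H6 passes from boron to C4. C5-C4, a triple bond in ethyne, is a double bond in the product.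

What is new in the product? An ethenyl group stands on boron: B6 bears C5 where it bore H6, C5 bears one hydrogen, and C4 bears two, one of them the former H6.

On geometries from B3LYP-D3(BJ)/def2-SVP throughout: electronic energies in the gas phase, with barriers from the separated molecules.

-4.8 kcal/mol: by so much this step's barrier moves from B3LYP/def2-SVP, 23.2 kcal/mol, to B3LYP-D3(BJ)/def2-SVP, 18.4 kcal/mol.

The class's own record, 67 steps computed alike: a median move of -6.1 kcal/mol, eight of ten from -8.1 kcal/mol to -5.0 kcal/mol: this step lies over the upper end of that span.

The barrier at B3LYP-D3(BJ)/def2-SVP of a next step computed alike is estimated by its barrier at B3LYP/def2-SVP with the class's median added, give or take 2.0 kcal/mol: of the steps counted, eight of ten or more bear that out.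

With nothing added this step's barriers at B3LYP/def2-SVP and at B3LYP-D3(BJ)/def2-SVP lie 4.8 kcal/mol apart; the class's median added gives a sum of 17.1 kcal/mol, 1.3 kcal/mol away: within the allowance; the allowance is the longer of the span's two sides from the median, so a step beyond the end nearer the median can still lie within the allowance.

This step is one of the 67 steps counted.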